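Student: In `N#CC[C:6]#[N+:7][S-:5].C[C:3](c1cccs1)=[O:8]>>C[C@:3]1(c2cccs2)[C:6](CC#N)=[N:7][S:5][O:8]1`, which bonds have to be made and which have to break?

Tutor: Let us read them off the drawing. C6-C3 forms and S5-O8 forms. C3-O8, drawn double, drops to a single bond, and C6-N7, drawn triple, ends as a double bond. The step drawn here, read from left to right, is a 1,3-dipolar cycloaddition of a nitrile sulfide to a carbonyl group. This way round is one of two ways in which these two partners could add; calculation alone does not settle which way such partners take in an experiment. Partner A is `N#CC[C:6]#[N+:7][S-:5]`, which bears S5, C6 and N7, and partner B is `C[C:3](=[O:8])c1cccs1`, which bears C3 and O8.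

Now look at what sits on those atoms. In partner A, S5 stands at the end of the chain and carries a negative formal charge, N7 carries a positive one, and C6 bears the cyanomethyl group. In partner B, C3 bears a methyl group and a thiophene ring, and O8 is bound to C3 alone. The product, `C[C@@:3]1(c2cccs2)[O:8][S:5][N:7]=[C:6]1CC#N`, holds a new five-membered ring. That ring runs from C3 through C6, N7, S5 and O8 back to C3.

Several things are open. Does the path pass one saddle point, or does it stop at an intermediate? How far has each bond come at the transition state? Which partner gives electrons? What does it cost to bend each partner into shape? How high is the barrier, and where does the step end?

Take the path itself. The path has a single stage, and its saddle point has a single imaginary frequency of 475i cm-1. For the geometry, the optimised structure has lengths of 1.97 Å for C6-C3 and 2.36 Å for S5-O8 at the transition state. The closed ring has a C6-C3 distance of 1.55 Å at the product end of the path and an S5-O8 distance of 1.72 Å.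

To say how far each bond has come, we need a measure: by bond order is meant the Wiberg bond order in the IAO basis, by charge the IAO charge, at B3LYP-D3(BJ)/def2-SVP. The two new bonds show C6-C3 with a bond order of 0.45 at the transition state and S5-O8 with a bond order of 0.31. For the multiple bonds of the partners, we have C6-N7 with a bond order of 2.00 and C3-O8 with a bond order of 1.43. C6-C3 has covered 48% of the way to its product bond order, and S5-O8 has covered 36% of the way to its product bond order. The two forming bonds have made 42% of their change in bond order on average, and the saddle point is central.

On the electrons, look at the frontier orbitals: the gap from the HOMO of partner A to the LUMO of partner B at B3LYP-D3(BJ)/def2-SVP, 4.5 eV, is smaller than the gap from the HOMO of partner B to the LUMO of partner A at B3LYP-D3(BJ)/def2-SVP, 5.8 eV. In the charges, partner A has given up 0.20 e of charge at the transition state, and partner B has taken up 0.20 e of charge at the transition state.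

Now we turn to energies. Unless something else is named, an energy here is an electronic energy with zero-point energy at ωB97M-V/def2-TZVP on geometries from B3LYP-D3(BJ)/def2-SVP in the gas phase and a barrier is counted from the separated molecules. For the cost of bending, the calculation splits the climb into its parts: the 24.2 kcal/mol of electronic energy to distort partner A, the 14.1 kcal/mol of electronic energy to distort partner B and the electronic interaction energy of -23.9 kcal/mol between them add up to the barrier of 14.4 kcal/mol in electronic energy above the separated molecules at B3LYP-D3(BJ)/def2-SVP in the gas phase.

With that in hand, we come to the height of the step, which has a barrier that comes to 19.2 kcal/mol in electronic energy with zero-point energy above the separated molecules at ωB97M-V/def2-TZVP//B3LYP-D3(BJ)/def2-SVP in the gas phase. And where does the step end? The closed ring comes with a reaction energy that comes to -23.2 kcal/mol in electronic energy with zero-point energy between the separate, relaxed molecules of the two sides at ωB97M-V/def2-TZVP//B3LYP-D3(BJ)/def2-SVP in the gas phase.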